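Let us put the step on the board: `N#Cc1ccc([N:4]=[N+:6]=[N-:5])cc1.CCO[C:8]#[CH:7]>>CCO[c:8]1[n:5][n:6][n:4](-c2ccc(C#N)cc2)[cH:7]1`.

The forecaster thought the electronic pairing of these two molecules a good one. The step drawn here, read from left to right, is a 1,3-dipolar cycloaddition of an azide to an alkyne. Partner A is `N#Cc1ccc([N:4]=[N+:6]=[N-:5])cc1`, which bears N4, N5 and N6, and partner B is `[CH:7]#[C:8]OCC`, which bears C7 and C8. Before anything else, we read what is drawn. N4 carries the aryl ring, N6 stands in the middle of the three-nitrogen chain and N5 is its free end. The cyano group stands on the aryl ring that bears N4. The ethoxy group stands on C8, and C7 carries the hydrogen. Two bonds form, N4-C7 and N5-C8. The product, `CCOc1cn(-c2ccc(C#N)cc2)nn1`, holds a five-membered ring.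

We leave the calculation aside for a moment and follow the forecaster's reasoning from these structures alone. The forecaster reasoned that the cyano group would drain density from the azide and lower its accepting orbital. The ethoxy group should raise the donating orbital of partner B and gather its density on the terminal carbon C7. The forecaster concluded that the main donation should run from C7 into N4, which it mistook for the more electrophilic end of the azide; that end is in fact the terminal nitrogen, N5. By the same mistake, N5 was thought to be the less electrophilic end, and the forecaster expected the bond to C8 to be the weaker partner in the closure.

The forecaster reasoned that such a polarized match should make the transition state markedly asynchronous. N4-C7 should then be the shorter of the two forming bonds, and N5-C8 should stand noticeably longer.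

The height of the climb was the next question on the forecaster's list. The forecaster reasoned that an electron-poor azide and an electron-rich alkyne should bring the barrier below that of a plain alkyne. The forecaster also expected the ethoxy group to allow partly zwitterion-like character at C8, and that should help further. Counting from the complex of the two partners should add a little to the climb.

The forecaster expected a strongly exothermic step, with one bond fairly developed at the top and the other still open. The forecaster judged that transition state central.

Now we open the calculation and take things in the same order, geometry first. It locates a saddle point with a single imaginary frequency of 394i cm-1, and the path runs in one stage.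

At the terminal carbon, the optimised structure has N4-C7 at 2.23 Å at the transition state. The forecast of 2.10 Å for N4-C7 came out 0.13 Å too short, which counts as a hit.

At the carbon bearing the ethoxy group, the same structure has N5-C8 at 2.24 Å. The forecast of 2.50 Å for N5-C8 came out 0.26 Å too long.

To give those distances a scale, we write beside them N4-C7 at 1.37 Å at the product end of the path and N5-C8 at 1.36 Å.

How far along is the bonding at the saddle point? Charges are IAO charges and bond orders are Wiberg bond orders in the IAO basis, at B3LYP-D3(BJ)/def2-SVP. On the board we note an N4-C7 bond order of 0.26 at the transition state and an N5-C8 bond order of 0.27. Beside them we write an N6-N5 bond order of 2.12 and a C7-C8 bond order of 2.40. Turning to progress, N4-C7 has covered 21% of the way to its product bond order, and N5-C8 has covered 21% of the way to its product bond order. On average the two forming bonds stand at 21% of their change in bond order, and the calculation gives a synchronicity of 0.99 at the transition state. In both bond lengths and bond orders, the transition state is more synchronous than the forecaster expected. The blind forecast that the transition state would be central does not hold: the transition state is early.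

We look next at the motion across the saddle point. Here of the stretching of the two forming bonds in the imaginary mode, N4-C7 makes up 32%, and of the stretching of the two forming bonds in the imaginary mode, N5-C8 makes up 68%.

That brings us to the energy, and we fix the convention on the board first. Unless the sentence names something else, read every energy as electronic energy at ωB97M-V/def2-TZVP on geometries from B3LYP-D3(BJ)/def2-SVP in the gas phase and every barrier as measured from the complex of the two partners.

What does it cost to bend each molecule into its saddle-point shape? The electronic distortion energy of partner B at B3LYP-D3(BJ)/def2-SVP in the gas phase, 10.8 kcal/mol, is smaller than that of partner A, 18.3 kcal/mol. The ledger for the whole approach closes this way: the 18.3 kcal/mol of electronic energy to distort partner A, the 10.8 kcal/mol of electronic energy to distort partner B and the electronic interaction energy of -13.8 kcal/mol between them add up to the barrier of 15.3 kcal/mol in electronic energy above the separated molecules at B3LYP-D3(BJ)/def2-SVP in the gas phase.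

Looking across the whole step, we have a reaction energy that comes to -74.6 kcal/mol between the minima at the two ends of the path, in electronic energy at ωB97M-V/def2-TZVP//B3LYP-D3(BJ)/def2-SVP in the gas phase.

One entry remains on the board, the climb we set out to find. The calculation gives a barrier of 26.3 kcal/mol above the complex of the two partners, in electronic energy at ωB97M-V/def2-TZVP//B3LYP-D3(BJ)/def2-SVP in the gas phase. The blind forecast of 19.0 kcal/mol for the barrier in electronic energy above the complex of the two partners at ωB97M-V/def2-TZVP//B3LYP-D3(BJ)/def2-SVP in the gas phase came out 7.3 kcal/mol too low.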